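`FC(F)(F)[C:7]#[N+:4][S-:3].C[C:8](c1c(F)c(F)c(F)c(F)c1F)=[O:9]`

Start with what sits on the reacting atoms: C7 carries a trifluoromethyl group, and C8 carries a methyl group and a pentafluorophenyl ring. The reaction as drawn is `FC(F)(F)[C:7]#[N+:4][S-:3].C[C:8](c1c(F)c(F)c(F)c(F)c1F)=[O:9]>>C[C@:8]1(c2c(F)c(F)c(F)c(F)c2F)[C:7](C(F)(F)F)=[N:4][S:3][O:9]1`. The step drawn here, read from left to right, is a 1,3-dipolar cycloaddition of a nitrile sulfide to a carbonyl group. This way round is one of two ways in which these two partners could add; calculation alone does not settle which way such partners take in an experiment.

On the left stands a chain of three atoms, C7, N4 and S3, with a formal plus charge on N4 and a formal minus charge on S3. Its partner is a ketone, with C8 as the carbonyl carbon and O9 as the carbonyl oxygen. Each of the five other carbons of the aryl ring bears a fluorine, and that includes the two ring carbons next to the one joined to C8.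

Two bonds form. C7-C8 joins the carbon end of the chain to the carbonyl carbon, and S3-O9 joins the sulfur end to the carbonyl oxygen. C7-N4 drops from a triple bond to a double bond, and C8-O9 drops to a single bond. The product carries no formal charges. It is a five-membered ring that runs C8, C7, N4, S3, O9 and back to C8, with the sulfur bonded to both nitrogen and oxygen. C8 now has four different substituents: the methyl group, the aryl ring, C7 and O9. It is a stereocentre, and the product is drawn as one of its two mirror forms.

Barriers are told in electronic energy, at B3LYP-D3(BJ)/def2-SVP; no structure was relaxed in a solvent model: each such model acts on the gas-phase geometries as they are; as its zero a barrier has the separated molecules. For this step the calculation gives a barrier of 10.4 kcal/mol in the gas phase and of 13.3 kcal/mol in a conductor-like polarizable continuum model of acetonitrile, a shift of +2.9 kcal/mol with the change of medium. In the class as counted, 52 steps, eight of ten shifts lie from +2.1 kcal/mol to +5.3 kcal/mol, around a median of +3.8 kcal/mol; this step does not belong to those counted and lies within that span; such counts kept out most steps for which a remark of their own is given, as one is above. Where a further step of this class comes in, to get the barrier in the conductor-like model of acetonitrile, add 3.8 kcal/mol to the one in the gas phase; the margin that goes with the estimate is 1.7 kcal/mol, the farthest that the span runs from its median; the margin is on the shift alone, not on how true the continuum model is. Worked through for this step, 10.4 kcal/mol plus 3.8 kcal/mol equals 14.2 kcal/mol, while the conductor-like model of acetonitrile gives 13.3 kcal/mol; the gap, 0.9 kcal/mol, lies inside the margin; the barrier in the gas phase, left as it is, lies 2.9 kcal/mol from the value computed in the conductor-like model of acetonitrile.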